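Start from the drawing. Partner A is `[F-:5]`, which bears F5, and partner B is `[Br:3][CH:9]1CCC[CH2:7]1`, which bears H7, Br3, C7 and C9. Partner B is a five-membered carbon ring. C9 carries the bromine Br3, and its ring neighbour C7 carries the hydrogen H7. Partner A is a bare anion with nothing attached. The whole change is `[F-:5].C1C[C@@H:9]([Br:3])[CH2:7]C1>>[FH:5].[Br-:3].C1C[CH:9]=[CH:7]C1`.

Bookkeeping: F5-H7 forms, H7-C7 breaks, C9-Br3 breaks, and C7-C9 rises to a double bond. The products are `F`, `[Br-]` and `C1=CCCC1`.

Questions for myself. How are H7 and Br3 arranged about C7-C9 when the bonds change? How stretched is each bond at the saddle point? Does the proton hand-over go with the loss of bromide, or are there separate stages?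

Arrangement: the transition state is anti, with an angle H7-C7-C9-Br3 of -167° at the transition state, and the proton travels along an angle F5-H7-C7 of 174° at the transition state.

Distances: the optimised saddle point has F5-H7 at 1.42 Å and H7-C7 at 1.23 Å and C9-Br3 at 2.62 Å at the transition state. For reference, the starting complex shows an H7-C7 distance of 1.11 Å at the reactant end of the path and a C9-Br3 distance of 2.03 Å.

How far has each bond come? A note on definitions: charges are IAO charges and bond orders are Wiberg bond orders in the IAO basis. By that count, C9-Br3 has covered 59% of the way to its product bond order at the transition state, while H7-C7 has covered 36% of the way to its product bond order and F5-H7 has covered 29% of the way to its product bond order. The ring bond shows up as C7-C9 with a bond order of 1.28.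

Where does the negative charge go? The bromine carries a charge of -0.21 e on Br3 at the reactant end of the path and a charge of -0.71 e on Br3 at the transition state. The fluorine carries a charge of -0.97 e on F5 at the reactant end of the path and a charge of -0.80 e on F5 at the transition state.

On stages, the path has a single stage, and along the path H7-C7 and F5-H7 change together. As for location, the saddle point is central.

Now the energies. Convention: energies are given in electronic energy at B3LYP-D3(BJ)/ma-def2-SVP (with p functions on hydrogen) in a conductor-like polarizable continuum model of acetonitrile, unless something else is named, and a barrier is counted from the complex of the two partners; the geometries were optimised in that medium too. How high is the climb? The computed answer is a 10.4 kcal/mol barrier in electronic energy above the complex of the two partners at B3LYP-D3(BJ)/ma-def2-SVP (with p functions on hydrogen) in a conductor-like polarizable continuum model of acetonitrile. Where does the step end? The calculation finds a reaction energy of -15.0 kcal/mol in electronic energy between the minima at the two ends of the path at B3LYP-D3(BJ)/ma-def2-SVP (with p functions on hydrogen) in a conductor-like polarizable continuum model of acetonitrile.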